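We start with the ring of atoms in which the bonds change, and we put the whole step on the board: `CC(=O)[CH:7]=[N+:4]=[N-:6].FC(F)(F)[C:5]#[C:1]C(F)(F)F>>CC(=O)[C@H:7]1[N:4]=[N:6][C:1](C(F)(F)F)=[C:5]1C(F)(F)F`. Take the left side. C7 carries a hydrogen and the carbonyl group, and it stands at one end of the chain of C7, N4 and N6. In the other molecule, C5 and C1 are joined by a triple bond, and each of them carries a trifluoromethyl group. Now the right side. C7-C5 forms and N6-C1 forms. C7-N4 drops to a single bond. C5-C1 is drawn as a double bond in the product. The step drawn here, read from left to right, is a 1,3-dipolar cycloaddition of a diazo compound to an alkyne.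

In the optimised saddle point, the reacting atoms C7, N4, N6, C1 and C5 form a ring of five atoms, and the carbonyl group on C7 is s-trans. The saddle point and the minima on both sides are optimised at B3LYP-D3(BJ)/def2-SVP, and every other level we bring in is a single point on those structures. Three things are open on the board. How high does the saddle point stand above the separated molecules? What energy lies between the two sides of the step? And how far do these numbers differ from one level to another?

What follows is electronic energy at B3LYP-D3(BJ)/def2-SVP in the gas phase, with each barrier counted from the separated molecules, wherever nothing else is named. For the saddle point, the calculation gives a barrier that comes to 7.2 kcal/mol above the separated molecules, in electronic energy at B3LYP-D3(BJ)/def2-SVP in the gas phase. The two sides of the step are separated by a reaction energy of -51.4 kcal/mol between the separate, relaxed molecules of the two sides, in electronic energy at B3LYP-D3(BJ)/def2-SVP in the gas phase.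

Now we keep the functional, change the basis set and leave the structures alone. The saddle point here has a barrier that comes to 11.5 kcal/mol above the separated molecules, in electronic energy at B3LYP-D3(BJ)/def2-TZVP//B3LYP-D3(BJ)/def2-SVP in the gas phase. Beside it on the board we write a reaction energy of -43.5 kcal/mol between the separate, relaxed molecules of the two sides, in electronic energy at B3LYP-D3(BJ)/def2-TZVP//B3LYP-D3(BJ)/def2-SVP in the gas phase. Going from B3LYP-D3(BJ)/def2-SVP to B3LYP-D3(BJ)/def2-TZVP//B3LYP-D3(BJ)/def2-SVP, in electronic energy in the gas phase, raises the barrier, counted from the separated molecules, by 4.3 kcal/mol.

Next comes another functional with another basis set, on those same structures. For the saddle point we now write a barrier that comes to 8.0 kcal/mol above the separated molecules, in electronic energy at M06-2X/6-31G(d)//B3LYP-D3(BJ)/def2-SVP in the gas phase. The two sides of the step come with a reaction energy of -57.6 kcal/mol between the separate, relaxed molecules of the two sides, in electronic energy at M06-2X/6-31G(d)//B3LYP-D3(BJ)/def2-SVP in the gas phase. Going from B3LYP-D3(BJ)/def2-SVP to M06-2X/6-31G(d)//B3LYP-D3(BJ)/def2-SVP, in electronic energy in the gas phase, moves the barrier, counted from the separated molecules, by 0.8 kcal/mol: the two values count as about the same.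

One more functional goes on the board, with a basis set of its own, and again the structures stay as they are. The saddle point carries a barrier that comes to 11.2 kcal/mol above the separated molecules, in electronic energy at ωB97X-D/6-311+G(d,p)//B3LYP-D3(BJ)/def2-SVP in the gas phase. Between the two sides stands a reaction energy of -53.5 kcal/mol between the separate, relaxed molecules of the two sides, in electronic energy at ωB97X-D/6-311+G(d,p)//B3LYP-D3(BJ)/def2-SVP in the gas phase. Going from B3LYP-D3(BJ)/def2-SVP to ωB97X-D/6-311+G(d,p)//B3LYP-D3(BJ)/def2-SVP, in electronic energy in the gas phase, raises the barrier, counted from the separated molecules, by 4.0 kcal/mol.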